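Two bonds have to change in `C[BH-:3](C)[N+:4](C(F)F)=[C:9](C)C>>C[B:3](C)[N:4](C(F)F)[CH:9](C)C`: H3-C9 forms and B3-H3 breaks.

The step drawn here, read from left to right, is a hydride shift from boron to carbon in the Lewis adduct of a borane and an imine. The step starts from the Lewis adduct of the borane and the imine, and the B-N bond stays; the saddle point and the path are computed here for that adduct alone, in the gas phase.

In the reactant, B3 carries two methyl groups and H3, and its fourth bond runs to N4; the drawing gives B3 a formal negative charge. N4 carries the formal positive charge and has three partners: B3, C9, to which it is double-bonded, and a difluoromethyl group, whose carbon bears two fluorines and one hydrogen. C9 carries two methyl groups and, as drawn, no hydrogen. H3 passes from B3 to C9. These two atoms share no bond with each other; each is joined to N4. C9-N4 drops to a single bond. In the product, C9 has four single bonds, to N4, the former H3 and its two methyl groups. B3 has three partners, N4 and its two methyl groups, and N4 has three, B3, C9 and the difluoromethyl group. The product's B3 and N4 bear no formal charge.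

As its zero a barrier has the reactant at its lowest located minimum; one level serves throughout, B3LYP-D3(BJ)/def2-SVP, and the energies are electronic; nothing was optimised in a solvent model: the gas-phase geometries are kept, and the energy in such a model is computed on them as they are. From the gas phase to a conductor-like polarizable continuum model of toluene this step's barrier goes from 20.7 kcal/mol to 21.4 kcal/mol, and the shift is +0.7 kcal/mol. Among the steps counted for the class, 108 in all, eight of ten shifts lie from +1.0 kcal/mol to +1.8 kcal/mol, around a median of +1.4 kcal/mol; this step belongs to those counted and lies below that span. As for a further step of this class, the class's rule gives that step's barrier in the conductor-like model of toluene as the one in the gas phase plus 1.4 kcal/mol, the margin being 0.4 kcal/mol, the farthest that the span runs from its median; the margin tells how well the one medium's barrier can stand in for the other's, nothing on the continuum model's accuracy. Carried out on this step, the rule gives 20.7 kcal/mol plus 1.4 kcal/mol, that is 22.1 kcal/mol; in the conductor-like model of toluene the calculation finds 21.4 kcal/mol; the gap, 0.7 kcal/mol, lies outside the margin; with nothing added the gap would be the same, 0.7 kcal/mol.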